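`Cc1ccccc1-c1ccsc1[CH:5]=[O:2].[IrH+:1]<-1<-2<-3<-4<-5(<-[c-]6([c]1(C)[c]2([c]4(C)[c]36C)C)C)[N:3](CC[NH2:6]5)S(=O)(=O)c1ccc(cc1)C`

The thiophene ring with its methylphenyl group, the methyl-bearing carbon ring on Ir1 and the tosyl group on N3 stand unchanged on both sides of the step, and the ethylene bridge still joins N3 to N6: `Cc1ccccc1-c1ccsc1[CH:5]=[O:2].[IrH+:1]<-1<-2<-3<-4<-5(<-[c-]6([c]1(C)[c]2([c]4(C)[c]36C)C)C)[N:3](CC[NH2:6]5)S(=O)(=O)c1ccc(cc1)C>>Cc1ccccc1-c1ccsc1[CH2:5][OH:2].[Ir+:1]<-1<-2<-3<-45(<-[c]6(C)[c]4([c]1([c]3(C)[c-]26C)C)C)[NH:6]CC[N:3]5S(=O)(=O)c1ccc(C)cc1`. What happens here is the reduction of a carbonyl group by an iridium hydride and the amine bound beside it. At the start Ir1 holds pentamethylcyclopentadienyl and a tosylated ethylenediamine. The hydride H1 sits on Ir1, H6 sits on the amine nitrogen N6, and the aldehyde carries O2 on C5. By the drawing, C5-H1 and O2-H6 form, and Ir1-H1 and N6-H6 break. The origin of geometries and energies is OrbMol v2 (a neural network potential). The whole is neutral, as the charges drawn on the metal and on its ring cancel. The earlier and later steps of the cycle were not computed. At the start and at the end the two molecules lie together as one complex.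

The forecaster was given the drawing, the kind of step, the method and a note on the starting form, and no number. The forecaster took H1 for strongly hydridic, as the electron-rich methyl-bearing ring pushed density onto the metal, and it read the tosyl group as making N3 a poor donor and H6 on N6 more acidic. It therefore placed the aldehyde in a start minimum held by a hydrogen bond from H6 to O2, and it pictured one concerted outer-sphere event in which the hydride moved first and the proton followed late. The forecaster judged that the unhindered, electrophilic aldehyde carbon and the pre-organised complex pointed to a small barrier, kept from being negligible by a strong metal-hydrogen bond and by the lost conjugation between carbonyl and thiophene. The forecaster then weighed the new carbon-hydrogen and oxygen-hydrogen bonds against the lost carbonyl pi bond and the metal-hydrogen and nitrogen-hydrogen bonds, and it credited the amido product with nitrogen-to-metal donation. As iridium held hydride tightly, it settled on a change near thermoneutral and slightly uphill. For the saddle point it pictured an early to middling transfer, with the metal-hydrogen distance stretched and the new carbon-hydrogen distance still long.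

One saddle point links the two minima. At the transition state the hydride lies nearer to carbon than to the metal but still bridges both, and the proton is on the move. Ir1-H1 is 1.59 Å at the start and 1.87 Å in the transition structure; the guess for Ir1-H1 at the transition state, 1.72 Å, came out 0.15 Å too short. C5-H1 is 1.24 Å in the transition structure and 1.09 Å at the end; on C5-H1 at the saddle point the forecaster gave 1.58 Å, which is 0.34 Å too long. On the nitrogen side, N6-H6 goes from 1.02 Å at the start to 1.20 Å in the transition state. At the end O2-H6 comes to 0.97 Å. No length is given for O2-H6 in the transition state, where the method is less sure. The angle Ir1-H1-C5 is 153° at the transition state, and at the saddle point the angle N6-H6-O2 comes to 167°. Within the carbonyl group, at the transition state O2-C5 is 1.33 Å; it is 1.22 Å at the start and 1.42 Å at the end. OrbMol v2 imitates ωB97M-V/def2-TZVPD; a small network taught at that level on similar steps corrected its electronic energies. Around the metal, Ir1-N6 is 2.14 Å at the start, 2.09 Å at the saddle and 1.94 Å at the end, and Ir1-N3 measures 2.10 Å at the saddle, against 2.13 Å at the start and 2.05 Å at the end. The scale is gas-phase electronic energy, from the first minimum. The path from the first minimum climbs over a barrier of 19.6 kcal/mol. The barrier is counted from one conformer and arrangement of the partners, and a lower one is not ruled out. For the barrier the forecast was 9.0 kcal/mol, 10.6 kcal/mol too low. The second minimum sits 2.8 kcal/mol above the first, which leaves a return barrier of 16.8 kcal/mol. Zero-point energy is left out of the electronic energies. For the end minus the start the forecast was 2.0 kcal/mol, 0.8 kcal/mol too low.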